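The question is how high the barrier is, and what the transition state looks like, in the step `CCO[C:7]1=[C:2](Cl)[C:10](=[O:6])[C:1](=[O:5])[O:4]1>>CCO[C:7]([C:2](Cl)=[C:10]=[O:6])=[O:4].[C-:1]#[O+:5]`.

At first sight the forecaster thought that C1 would leave the ring carrying O5, with both of its ring bonds going in one motion. The step drawn here, read from left to right, is a loss of carbon monoxide from a furan-2,3-dione to an alpha-oxoketene.

The drawing can be read before any energy is considered. The ring of the reactant has five atoms: O4, C1, C10, C2 and C7. C1 and C10 each carry a carbonyl oxygen, C2 carries the chlorine and C7 carries the ethoxy group. Two bonds break, O4-C1 and C1-C10, and both belong to C1. The departing atom takes O5 along as carbon monoxide, and the chain that remains is `CCO[C:7](=[O:4])[C:2](Cl)=[C:10]=[O:6]`. In that chain O4 is the carbonyl oxygen of the ester on C7, and C10 keeps O6 at the end of the ketene. C2-C7 drops to a single bond, C10-C2 rises to a double bond, O4-C7 rises to a double bond and C1-O5 rises to a triple bond. The ethoxy group and the chlorine stay on their carbons.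

The forecaster reasoned that opening this ring should demand thermal activation. It assumed that the chlorine and the ethoxy group would do little to change that. The forecaster argued that the stable small molecule would be released only after the transition state, and that the ketene left over would itself be reactive. From these thoughts the forecaster guessed a figure for the barrier in free energy.

For the geometry the forecaster reasoned that C1-C10 would lose the most, since its electrons should become the lone pair on the departing carbon while the ketene begins to form at C10. The forecaster thought that O4-C1 would trail, since O4 should still partly stabilise C1 as an ester-type oxygen. The forecaster pictured one bond largely broken and the other only beginning to go. The forecaster concluded that the ketene would still be incomplete, and that the transition state should sit midway along the reaction coordinate.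

The answer begins with the energy. Unless something else is named, an energy here is a free energy (harmonic, 1 atm) at ωB97M-V/def2-TZVP on geometries from B3LYP-D3(BJ)/def2-SVP in the gas phase, and a barrier is counted from the reactant at its lowest located minimum. The calculation gives a 16.7 kcal/mol barrier in free energy (harmonic, 1 atm) above the reactant at its lowest located minimum at ωB97M-V/def2-TZVP//B3LYP-D3(BJ)/def2-SVP in the gas phase. The blind forecast of 30.0 kcal/mol for the barrier in free energy (harmonic, 1 atm) above the reactant at its lowest located minimum at ωB97M-V/def2-TZVP//B3LYP-D3(BJ)/def2-SVP in the gas phase came out 13.3 kcal/mol too high. For the whole step the computed balance is a reaction energy in free energy (harmonic, 1 atm) between the separate, relaxed molecules of the two sides at ωB97M-V/def2-TZVP//B3LYP-D3(BJ)/def2-SVP in the gas phase that comes to -8.4 kcal/mol.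

Now the two breaking bonds. The path sets out from O4-C1 measuring 1.42 Å at the reactant end of the path and C1-C10 measuring 1.56 Å. The optimised structure of the saddle has O4-C1 measuring 2.15 Å at the transition state. The forecast of 1.75 Å for O4-C1 came out 0.40 Å too short. For the other ring bond of the departing carbon, the same structure has C1-C10 measuring 2.04 Å. The forecast of 2.05 Å for C1-C10 came out 0.01 Å too long, which counts as a hit.

Lengths alone leave the electronic side open. By bond order is meant the Wiberg bond order in the IAO basis, by charge the IAO charge, at B3LYP-D3(BJ)/def2-SVP. The remaining framework shows a bond order of 1.55 for O4-C7 at the transition state, a bond order of 1.11 for C2-C7 and a bond order of 1.44 for C10-C2. The two carbonyl groups show a bond order of 2.42 for C1-O5 and a bond order of 1.93 for C10-O6.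

Three atoms stand at the breaking bonds, and their charges come next. The departing carbon goes from C1 with a charge of 0.47 e at the reactant end of the path to C1 with a charge of 0.29 e at the transition state. The ring oxygen goes from O4 with a charge of -0.34 e at the reactant end of the path to O4 with a charge of -0.46 e at the transition state. The ketone carbon goes from C10 with a charge of 0.28 e at the reactant end of the path to C10 with a charge of 0.40 e at the transition state.

What remains is the look of the transition state. The path has a single stage. The bond order of O4-C1 at the transition state, 0.19, is smaller than that of C1-C10, 0.38. Along the path O4-C1 changes before C1-C10. O4-C1 has covered 79% of the way to its product bond order at the transition state, and C1-C10 has covered 57% of the way to its product bond order. The forecast that O4-C1 would trail C1-C10 does not hold. The two breaking bonds have made 68% of their change in bond order on average. The blind forecast that the transition state would be central does not hold: this is a late transition state.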